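What does it cost to break open the ring in this molecule? Here is the step as drawn: `O=[N+]([O-])c1ccc([C@H:7]2[CH:4]=[C:2](C(F)(F)F)[O:5]2)cc1>>O=[N+]([O-])c1ccc(/[CH:7]=[CH:4]/[C:2](C(F)(F)F)=[O:5])cc1`. As drawn, from left to right, this step is a four-electron ring opening of a 2H-oxete.

Start with what you can read off the structures. The reactant holds a four-membered ring. Its atoms are O5, C2, C4 and C7, and C2 and C4 share a double bond. C2 carries the trifluoromethyl group. C7 carries one hydrogen and an aryl ring with a nitro group on it. Now look at the product: the ring is gone, and you have an open chain. O5-C7 breaks. O5-C2 rises to a double bond, C4-C7 rises to a double bond, and C2-C4 drops to a single bond.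

That leaves you with some open questions. How far has O5-C7 stretched at the top of the path? Where do the neighbouring bonds stand at that point? Does O5 collect charge as it parts from C7? And how high is the climb?

Take the saddle point itself. The calculation locates it with a single imaginary frequency of 557i cm-1. What happens to the breaking bond? Set O5-C7 measuring 1.48 Å at the reactant end of the path beside O5-C7 measuring 1.98 Å at the transition state.

You also want to know how far the bonding has changed. For what follows, charges are IAO charges and bond orders are Wiberg bond orders in the IAO basis, at B3LYP-D3(BJ)/def2-SVP. The saddle point has a bond order of 0.50 for O5-C7 at the transition state, and O5-C7 has made 49% of its change in bond order. Around that bond, the same point carries a bond order of 1.33 for O5-C2, a bond order of 1.17 for C4-C7 and a bond order of 1.53 for C2-C4. So where on the way from reactant to product are we? This is a central transition state, and the path has a single stage.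

What about the charge on the oxygen? Look at O5 with a charge of -0.36 e at the reactant end of the path next to O5 with a charge of -0.42 e at the transition state. And its former partner? Here you find C7 with a charge of 0.11 e at the reactant end of the path next to C7 with a charge of 0.09 e at the transition state.

Now we can turn to the energy. The level is ωB97M-V/def2-TZVP//B3LYP-D3(BJ)/def2-SVP in the gas phase and the energies are given in electronic energy, unless something else is named; a barrier is counted from the reactant at its lowest located minimum. How high is the climb, then? The step has a 21.5 kcal/mol barrier in electronic energy above the reactant at its lowest located minimum at ωB97M-V/def2-TZVP//B3LYP-D3(BJ)/def2-SVP in the gas phase. And where does the open chain end up? The step closes with a reaction energy of -26.7 kcal/mol in electronic energy between the reactant and the product, each at its lowest located minimum at ωB97M-V/def2-TZVP//B3LYP-D3(BJ)/def2-SVP in the gas phase.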